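`C[C:8]#[N+:6][O-:1].CN(c1ccccc1)[C:3]#[N:5]`

What happens to the bonds C8-N5, O1-C3, N6-O1, C8-N6 and N5-C3 in `C[C:8]#[N+:6][O-:1].CN(c1ccccc1)[C:3]#[N:5]>>CN(c1ccccc1)[c:3]1[o:1][n:6][c:8](C)[n:5]1`, and how high is the barrier of the step?

The step drawn here, read from left to right, is a 1,3-dipolar cycloaddition of a nitrile oxide to a nitrile.

The two bonds to be made are C8-N5 and O1-C3. No bond is lost altogether: each pair of atoms bonded on the left is still bonded on the right. The nitrile oxide, `C[C:8]#[N+:6][O-:1]`, reacts through its chain of C8, N6 and O1. C8 carries a methyl group and is joined to N6 by a triple bond. N6 bears a formal positive charge. O1 is joined to N6 by a single bond, bears a formal negative charge and carries nothing else.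

The nitrile, `CN([C:3]#[N:5])c1ccccc1`, reacts through its cyano group, in which C3 is joined to N5 by a triple bond. N5 is the terminal atom and carries no substituent. C3 is bound to an amine nitrogen, and that nitrogen bears a methyl group and a phenyl group. None of the bonds to that nitrogen changes.

The new bonds join the ends of the two reacting units: C8 of the nitrile oxide bonds to N5 of the nitrile, and O1 bonds to C3. C8-N6, a triple bond on the left, is a ring bond on the right, and N5-C3 likewise. N6-O1 links the same two atoms on both sides.

New in the product, `C[c:8]1[n:6][o:1][c:3](N(C)c2ccccc2)[n:5]1`, is a five-membered ring of O1, N6, C8, N5 and C3, and the formal charges are gone. In this ring O1 stands between N6 and C3, and N5 between C8 and C3. C8 bears the methyl group, and C3 bears the nitrogen with its methyl and phenyl groups.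

On geometries from B3LYP-D3(BJ)/def2-SVP throughout: electronic energies in the gas phase, with barriers from the separated molecules.

The barrier of this step: 8.6 kcal/mol at B3LYP-D3(BJ)/def2-SVP; 11.4 kcal/mol at B3LYP-D3(BJ)/def2-TZVP; the move, +2.8 kcal/mol.

Of its class 56 steps are computed alike: for them that move has a median of +2.6 kcal/mol, and eight of ten lie between +1.9 kcal/mol and +3.4 kcal/mol: this step lies inside that span.

For a next step of this class computed alike: add the class's median to the barrier at B3LYP-D3(BJ)/def2-SVP and allow for 0.8 kcal/mol: in eight of ten or more of these steps the sum lay that near the barrier at B3LYP-D3(BJ)/def2-TZVP.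

For this step too the sum came within the allowance: 11.2 kcal/mol, 0.2 kcal/mol from its barrier at B3LYP-D3(BJ)/def2-TZVP; without the median added the miss is 2.8 kcal/mol; this step is one of the 56 steps counted.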